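`C[C:3]#[N+:7][S-:9].CS[CH:5]=[CH2:4]`

Reading the drawn structures for my notes: a methyl group sits on C3, the carbon end of `CC#[N+][S-]`, and a methylthio group sits on C5, one of the two alkene carbons of `[CH2:4]=[CH:5]SC`. The other alkene carbon, C4, is a bare methylene end. The whole reaction as drawn is `C[C:3]#[N+:7][S-:9].CS[CH:5]=[CH2:4]>>CS[C@H:5]1[C:3](C)=[N:7][S:9][CH2:4]1`. As drawn, from left to right, this step is a 1,3-dipolar cycloaddition of a nitrile sulfide to an alkene.

The nitrile sulfide, `C[C:3]#[N+:7][S-:9]`, is a three-atom chain of C3, N7 and S9. C3 carries the methyl group and a triple bond to N7. N7 carries the formal plus charge and a single bond to S9. S9 carries the formal minus charge and is bonded to nothing else. None of these three atoms bears a hydrogen.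

The alkene, `CS[CH:5]=[CH2:4]`, is methyl vinyl sulfide. C5 bears one hydrogen and the sulfur of the methylthio group, and C4 bears two hydrogens. Note to self: keep the two sulfurs apart. S9 is a reacting atom, whereas the methylthio sulfur stays bonded to C5 and to its own methyl group, and none of its bonds is touched.

Two bonds form, and the labels give the pairing. C3-C5 joins the carbon end of the chain to the alkene carbon that holds the methylthio group. S9-C4 joins the sulfur end of the chain to the methylene end. C3-N7 drops to a double bond and C5-C4 drops to a single bond. The product, `CS[C@@H:5]1[CH2:4][S:9][N:7]=[C:3]1C`, is a neutral five-membered ring of C3, N7, S9, C4 and C5, and C5 is now a stereocentre, drawn as one configuration.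

B3LYP-D3(BJ)/def2-SVP, gas phase, for energies, geometries and harmonic frequencies alike; in this class two molecules meet at the saddle point, and both barriers count from the separated molecules. Added here is the change in zero-point energy, the energy that a molecule's vibrations keep even at absolute zero. This reaction's barrier: 5.8 kcal/mol in electronic energy, 6.8 kcal/mol with zero-point energy; the correction is +1.0 kcal/mol. 491 reactions counted for the class: a median correction of +1.0 kcal/mol, four in five between +0.7 kcal/mol and +1.3 kcal/mol. What to try on a further reaction of the class: add 1.0 kcal/mol, allow a margin of 0.3 kcal/mol; at least four cases in five stayed inside that. Here: 6.8 kcal/mol by the sum, 6.8 kcal/mol by the calculation: 0.0 kcal/mol apart, inside the margin.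

How often such an estimate holds was counted on some computed cases of the class; for further cases it may hold less often.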